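`[nH]1c([cH:1][c:3](-[c:9]2[c:6](ccc[cH:2]2)[OH:10])[c:4](c1=O)[C:5]#N)-c1ccccc1Br`

The part that moves here is the bond C3-C9, which joins a pyridone ring to a phenol ring: `[nH]1c([cH:1][c:3](-[c:9]2[c:6](ccc[cH:2]2)[OH:10])[c:4](c1=O)[C:5]#N)-c1ccccc1Br`. The pyridone ring also carries a bromophenyl group beside C1, and the phenol ring carries its hydroxy group on C6. The step is the passage of two linked aromatic rings through a common plane. Around C3-C9, C4 bears a cyano group, C1 bears a hydrogen, C6 bears a hydroxy group and C2 bears a hydrogen. Behind both energies and geometries stands OrbMol v2 (a neural network potential). In the flat form C4 lines up with C2, and C1 with C6.

The forecaster looked at the drawing and saw that each ring had a single substituted neighbour to the moving bond, the slim cyano on C4 and the small hydroxyl on C6, with only hydrogens on C1 and C2. The forecaster judged this passage the easier of the available ways through, as cyano met H2 on its side and the hydroxyl oxygen met H1 on the other, keeping the substituents away from each other. The hydroxyl was thought to cost little, its oxygen able to turn its lone pairs toward H1 with its hydrogen rotated away, while the cyano, though linear and narrow, still cost something, its ipso carbon sitting near H2. Splaying of the ring angles was expected to relieve part of this, and conjugation between the electron-rich phenol and the electron-poor cyano pyridone was thought to help a little. Against that, the forecaster allowed that a weak contact between the hydroxyl hydrogen and the cyano or the pyridone pi cloud in the starting form would be lost at the top. The forecast settled on a modest barrier and a clearly twisted start, as in biaryls with ortho groups of modest size.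

Here is what the path itself gave. The twist of one ring against the other moves from about 55° through 0° at the top to about 55°. The guess of 55° for the twist at the start met the computed value. At the top the dihedral angle C4-C3-C9-C6 comes to 180°. At the outset C3-C9 is 1.48 Å, at the top 1.50 Å, at the finish 1.48 Å, and the angle C3-C9-C6 is 121° at the outset, 125° at the top and 121° at the finish. Where C4 passes C2, the nearest approach is C5···H2 at 2.08 Å, and where C1 passes C6, the nearest approach is H1···O10 at 1.94 Å. The potential was fitted to ωB97M-V/def2-TZVPD. On the energy side, here is the convention. Numbers mean gas-phase electronic energy, measured from the starting form. The path over the top carries a barrier of 9.2 kcal/mol. The path was traced from a single starting conformer. The guess of 5.8 kcal/mol for the barrier proved 3.4 kcal/mol too low. The end minus the start is 0.1 kcal/mol, too little to call one the lower. Only this passage was computed, not the one that brings C4 past C6.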